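Question: for the shift of a hydrogen from carbon to nitrogen in `[H]/[N:4]=[CH:1]/OCCC#N`, how high is the barrier, and how does that number come out at each of the levels applied to it?

At the saddle point the reacting atoms C1, N4 and H1 form a ring of three atoms. This ring holds every bond that forms or breaks in the step. In the reactant, written with labels as `[H]/[N:4]=[CH:1]/OCCC#N`, H1 sits on C1. C1 is doubly bonded to N4 and also carries the oxygen of the cyanoethoxy chain. N4 has one hydrogen of its own. In the product `N#CCC[O+]=[C-:1][NH2:4]`, H1 has moved to the neighbouring atom: C1-H1 breaks and N4-H1 forms. Nitrogen then carries two hydrogens. C1 keeps only its links to oxygen and nitrogen, and it is drawn with a negative formal charge next to a positively charged oxygen. Beyond that oxygen, the chain with its cyano group is drawn the same on both sides of the arrow and takes no part in the bond changes.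

The structures tell which bonds change. They leave open what the passage through the ring costs, and how the product stands against the reactant in energy. Both are questions for the calculation, and each number belongs to a named level. The convention comes before any number: what follows is electronic energy at B3LYP-D3(BJ)/def2-SVP in the gas phase wherever nothing else is named, with each barrier counted from the minimum at the reactant end of the path.

For the cost of the passage, the optimised structures yield a barrier in electronic energy above the minimum at the reactant end of the path at B3LYP-D3(BJ)/def2-SVP in the gas phase that comes to 83.5 kcal/mol. Between reactant and product the same treatment finds a reaction energy of 35.2 kcal/mol in electronic energy between the minima at the two ends of the path at B3LYP-D3(BJ)/def2-SVP in the gas phase.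

What does the dispersion term contribute? With the term left out, the result is a barrier in electronic energy above the minimum at the reactant end of the path at B3LYP/def2-SVP//B3LYP-D3(BJ)/def2-SVP in the gas phase that comes to 83.3 kcal/mol, next to a reaction energy of 35.3 kcal/mol in electronic energy between the minima at the two ends of the path at B3LYP/def2-SVP//B3LYP-D3(BJ)/def2-SVP in the gas phase. As for the shift, at B3LYP-D3(BJ)/def2-SVP, in electronic energy, the D3(BJ) dispersion term moves the barrier, counted from the minimum at the reactant end of the path, by 0.2 kcal/mol, which counts as about the same.

What do the two levels with the other basis set say? One of them has a barrier in electronic energy above the minimum at the reactant end of the path at M06-2X/def2-TZVP//B3LYP-D3(BJ)/def2-SVP in the gas phase that comes to 83.1 kcal/mol, and for the two ends it has a reaction energy of 34.4 kcal/mol in electronic energy between the minima at the two ends of the path at M06-2X/def2-TZVP//B3LYP-D3(BJ)/def2-SVP in the gas phase. Set against B3LYP-D3(BJ)/def2-SVP, M06-2X/def2-TZVP//B3LYP-D3(BJ)/def2-SVP moves the barrier, counted from the minimum at the reactant end of the path, by 0.4 kcal/mol, which counts as about the same, both in electronic energy in the gas phase.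

The remaining level puts the hydrogen shift at a barrier in electronic energy above the minimum at the reactant end of the path at ωB97M-V/def2-TZVP//B3LYP-D3(BJ)/def2-SVP in the gas phase that comes to 81.3 kcal/mol, with a reaction energy of 33.4 kcal/mol in electronic energy between the minima at the two ends of the path at ωB97M-V/def2-TZVP//B3LYP-D3(BJ)/def2-SVP in the gas phase. Set against B3LYP-D3(BJ)/def2-SVP, ωB97M-V/def2-TZVP//B3LYP-D3(BJ)/def2-SVP lowers the barrier, counted from the minimum at the reactant end of the path, by 2.2 kcal/mol, both in electronic energy in the gas phase.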